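Start with the groups at the reacting atoms in `CC[C@@:1]1(C2OCCO2)[CH2:8][C:2](=O)[O:9]1>>CC[C:1](C1OCCO1)=[CH2:8].O=[C:2]=[O:9]`: C1 carries an ethyl group and a dioxolane ring, C8 next to it is a methylene carbon, and C2 is a carbonyl carbon. The step drawn here, read from left to right, is a loss of carbon dioxide from a beta-lactone ([2+2] cycloreversion to an alkene). What is the reactant, then? It is a lactone with a four-membered ring, and a five-membered dioxolane ring hangs on it as a substituent. Walk round the lactone ring once and you meet C1, C8, C2 and O9, with O9 bonded back to C1. The dioxolane ring is attached through the carbon that stands between its two oxygens. C1 bears no hydrogen and is drawn with a defined configuration. What stands on the product side? Two molecules. One is the alkene `[CH2:8]=[C:1](CC)C1OCCO1`, with C1 as its substituted end and C8 as its methylene end. The other is carbon dioxide, `O=[C:2]=[O:9]`, in which C2 is the central carbon, with O9 on one side and the former carbonyl oxygen on the other. Which bonds are gone? C8-C2 breaks, and C1-O9 breaks. And what changes between the atoms that stay bonded? C8-C1 rises to a double bond, and O9-C2 rises to a double bond. Both levels are run on one set of geometries, from B3LYP-D3(BJ)/def2-SVP; by reaction energy is meant the difference between the separate, relaxed molecules of the two sides; electronic energies in the gas phase are used throughout. This step's reaction energy is -7.5 kcal/mol at B3LYP/def2-SVP and -3.4 kcal/mol at B3LYP-D3(BJ)/def2-SVP; that is a shift of +4.1 kcal/mol. Over 172 counted steps of this class, the median shift is +4.2 kcal/mol, with eight of ten between +3.4 kcal/mol and +4.8 kcal/mol; this step is among those counted and lies inside that span. Given a further step of the class, the class's rule gives that step's reaction energy at B3LYP-D3(BJ)/def2-SVP as the one at B3LYP/def2-SVP plus 4.2 kcal/mol; 0.8 kcal/mol is the margin (how far that span reaches from its median); that margin is on the change of level alone. This step by the rule: -7.5 kcal/mol plus 4.2 kcal/mol comes to -3.3 kcal/mol, where B3LYP-D3(BJ)/def2-SVP gives -3.4 kcal/mol, a gap of 0.1 kcal/mol, inside the margin.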